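`C1COC([C:3]#[N+:1][S-:4])O1.CC(C)(C)[C:6]#[CH:9]`

What does one group on C3 do to the barrier of this ring closure? The reaction joins `[S-][N+]#CC1OCCO1` to the alkyne `C#CC(C)(C)C`, and the comparison case joins `CC#[N+][S-]` to that same alkyne. With labels, the former runs `C1COC([C:3]#[N+:1][S-:4])O1.CC(C)(C)[C:6]#[CH:9]>>CC(C)(C)[c:6]1[s:4][n:1][c:3](C2OCCO2)[cH:9]1`. The product `CC(C)(C)[c:6]1[cH:9][c:3](C2OCCO2)[n:1][s:4]1` has a five-membered ring. That ring runs C6, S4, N1, C3, C9 and back to C6.

Two bonds form, C3-C9 and S4-C6. C3-N1 and C9-C6 are drawn as triple bonds in the reactants and end up inside the ring. The varied group sits directly on C3, an atom that gains a bond, while S4 stands at the other end of the chain, joined to C3 through N1. The drawing stops there, and the rest has to be looked up in the calculation. Does the barrier differ between the two members, and by how much? Where at the transition state do the two members part, if they part at all?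

Energies need a stated footing: what follows is electronic energy at ωB97M-V/def2-TZVP on geometries from B3LYP-D3(BJ)/def2-SVP in the gas phase wherever nothing else is named, with each barrier counted from the complex of the two partners. In the calculation, from the methyl member to the 1,3-dioxolan-2-yl member the barrier in electronic energy above the complex of the two partners at ωB97M-V/def2-TZVP//B3LYP-D3(BJ)/def2-SVP in the gas phase goes down by 1.5 kcal/mol, from 16.8 kcal/mol to 15.3 kcal/mol. How much does that gap hang on the method? The methyl member has a barrier of 13.1 kcal/mol in electronic energy above the complex of the two partners at B3LYP-D3(BJ)/def2-SVP in the gas phase for the methyl member. The other member has a barrier of 11.6 kcal/mol in electronic energy above the complex of the two partners at B3LYP-D3(BJ)/def2-SVP in the gas phase for the 1,3-dioxolan-2-yl member.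

And where does each step end? For the two ends of the path, the reaction energy in electronic energy between the minima at the two ends of the path at ωB97M-V/def2-TZVP//B3LYP-D3(BJ)/def2-SVP in the gas phase for the methyl member, -79.6 kcal/mol, is higher than that for the 1,3-dioxolan-2-yl member, -82.6 kcal/mol.

A sceptic still wants to see the saddle points themselves. As to their place on the path, the transition state is early in both members. Progress of a bond needs a yardstick: bond orders are Wiberg bond orders in the IAO basis, at B3LYP-D3(BJ)/def2-SVP. Do the two members differ in how evenly the new bonds have moved? Here the two members are about the same in the share of its change in bond order that C3-C9 has made and the share of its change in bond order that S4-C6 has made, all at the transition state.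

That leaves the plain distances. The group stands on C3. The bond to ask about next is C3-C9: how long is it in each member? The optimised structures give the answer: C3-C9 at the transition state of the 1,3-dioxolan-2-yl member, 2.19 Å, is shorter than that bond at the transition state of the methyl member, 2.23 Å. The other new bond, S4-C6, lies at the opposite end of the chain. Does it differ too? In the computed structures, S4-C6 at the transition state of the 1,3-dioxolan-2-yl member, 3.08 Å, is longer than that bond at the transition state of the methyl member, 2.99 Å.

Does the barrier go along with one of these distances?

In this pair the lower barrier in electronic energy above the complex of the two partners at ωB97M-V/def2-TZVP//B3LYP-D3(BJ)/def2-SVP in the gas phase goes with the longer S4-C6 distance at the transition state.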